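A: The forecaster had the structures, the bonds that change, the level and the medium, and it had no number from the calculation. The step as drawn is `[C@H]12[C@H](CCCN1[C@H](Cn1cc([N+](=O)[O-])n[c:9]1[Cl:2])O)CN(C2)c1c(F)cc2c(=O)c(C(O)=O)cn(C3CC3)c2c1OC.C[NH:7]C>>C1[C@H]2[C@@H](CN1c1c(F)cc3c(c1OC)n(C1CC1)cc(c3=O)C(O)=O)CCCN2[C@H](Cn1[c:9]([NH+:7](C)C)nc(c1)[N+](=O)[O-])O.[Cl-:2]`

B: What kind of step is that?

A: The change drawn is an attack by a neutral amine on a heteroaryl carbon that carries chlorine.

B: And what can be read off the drawing?

A: In the substrate, C9 sits in a five-membered ring between two ring nitrogens, and a nitro group stands on the same ring. C9-N7 forms and C9-Cl2 breaks. In the product, N7 bears a positive formal charge and keeps its hydrogen, and chloride stands apart as an anion.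

B: What did the forecaster make of C9?

A: The forecaster thought C9 should be electrophilic between its two ring nitrogens, with the nitro group drawing density away. It reasoned that an azole ring would spread the incoming charge less well than a nitrobenzene ring.

B: Then what would the main cost be?

A: The forecaster reasoned that no base would remove the proton on N7. It judged the charge separation in the gas phase to be the main cost of the step. It expected contacts of the hydroxyl group and the ammonium hydrogen with the departing chloride to ease that cost somewhat.

B: And the shape of the saddle point?

A: It expected one displacement with no stable addition intermediate in the gas phase. It reasoned that the ring would have to be strongly engaged before chloride could leave. It expected a saddle point late on the nitrogen side, with the carbon-chlorine bond well stretched.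

B: What stands behind the calculated numbers?

A: The source of structures and energies is a neural network potential named OrbMol v2. Here, barriers count from the two partners' complex, in gas-phase free energy (1 atm, 298 K, low modes after Grimme).

B: What is the barrier?

A: The calculation returns a barrier of 35.7 kcal/mol. The blind forecast of 30.0 kcal/mol for the barrier lay 5.7 kcal/mol too low. The start is one located arrangement of the partners, in one conformer, which need not be the lowest.

B: And the balance of the whole step?

A: The step comes with a -13.8 kcal/mol reaction energy from start to end of the path, where the products lie together as an ion pair.

B: What about the new bond?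

A: Charges and Wiberg bond orders are those of GFN2-xTB. The saddle point shows a C9-N7 bond order of 0.56 at the transition state, with C9-N7 measuring 1.75 Å at the saddle. The guess of 1.70 Å for C9-N7 proved 0.05 Å too short. The product has C9-N7 measuring 1.44 Å in the path's last minimum.

B: And the bond to chlorine?

A: The reactant has a C9-Cl2 separation of 1.71 Å at the reactant end. The saddle point shows a C9-Cl2 bond order of 0.74 in the transition state, with a C9-Cl2 distance of 1.93 Å at the transition state. The forecast of 2.20 Å for C9-Cl2 proved 0.27 Å too long. The potential was built to copy ωB97M-V/def2-TZVPD. A shift fitted to DFT on like steps lowered the energy of the saddle point by three tenths of a kcal/mol.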